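`CC(C)[N:6]=[N+:8]=[N-:7].C[C:3]1=[CH:5]C1`

Two bonds have to be made, N6-C5 and N7-C3; as drawn, none has to be broken. The partners are the azide `CC(C)[N:6]=[N+:8]=[N-:7]` and the cyclopropene `C[C:3]1=[CH:5]C1`. In the azide, N6 carries the isopropyl group and is joined to the central nitrogen N8, which bears the formal positive charge; N7 is the terminal nitrogen and bears the formal negative charge. In the cyclopropene, C3 carries a methyl group and is doubly bonded to C5, which carries a hydrogen; a methylene carbon completes the three-membered ring. The product `CC(C)[N:6]1[N:8]=[N:7][C@@:3]2(C)C[C@@H:5]12` keeps this small ring and joins it along C3 and C5 to a new ring made of N6, N8, N7, C3 and C5. In the drawn product C5-C3 drops to a single bond, and so does N6-N8, while N8 and N7 remain linked by a double bond and the formal charges are gone. The whole change reads `CC(C)[N:6]=[N+:8]=[N-:7].C[C:3]1=[CH:5]C1>>CC(C)[N:6]1[N:8]=[N:7][C@@:3]2(C)C[C@@H:5]12`. At the transition state the reacting atoms form a ring of five atoms.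

Several things are open. Does the path pass through an intermediate? Where on the path does the transition state lie? How far apart are the two pairs of atoms there, and how high is the barrier?

Two conventions come ahead of the numbers: the bond orders are of Wiberg's kind, in the IAO basis, and energies are given in electronic energy at B3LYP-D3(BJ)/def2-SVP in the gas phase, unless something else is named, and a barrier is counted from the complex of the two partners. On the course of the reaction the calculation finds that the path runs in one stage. The path can then be walked from the reactant end, with attention to the two contacts, nitrogen to carbon, that close the ring.

The point to examine is the top of the energy profile, where both distances and both bond orders can be read side by side: at 32% of the stretch of the path in which the bonds change the electronic energy at B3LYP-D3(BJ)/def2-SVP in the gas phase is 14.6 kcal/mol above the complex of the two partners, with N6-C5 at 2.23 Å (bond order 0.26), N7-C3 at 2.26 Å (0.26). In terms of position, judged by how far the bond changes have come, the transition state is early. As for the two new bonds, N6-C5 and N7-C3 are about equally far along at the transition state. The profile's top corresponds to a barrier in electronic energy above the complex of the two partners at B3LYP-D3(BJ)/def2-SVP in the gas phase that comes to 14.6 kcal/mol. A single-point energy on the same geometry yields a barrier in electronic energy above the complex of the two partners at ωB97M-V/def2-TZVP//B3LYP-D3(BJ)/def2-SVP in the gas phase that comes to 18.7 kcal/mol.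

Beyond the top, what remains to be looked at is how the two contacts stand on the product side of the path and where the energy lies relative to the starting complex. In the computed path, at 76% of the stretch of the path in which the bonds change the electronic energy at B3LYP-D3(BJ)/def2-SVP in the gas phase is 11.8 kcal/mol below the complex of the two partners, with N6-C5 at 1.78 Å (bond order 0.79), N7-C3 at 1.74 Å (0.80).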